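Let us put the step on the board and read it slowly: `C[C:7](C)=[O+:5][O-:4].CC(C)(C)[SH:6]>>CC(C)(C)[S:6][C:7](C)(C)[O:5][OH:4]`. On the left, C7 carries two methyl groups and a double bond to O5. O5 has a formal positive charge and is joined to O4, which has a formal negative charge. The other partner, `CC(C)(C)[SH:6]`, has a tert-butyl group on S6, and S6 also holds H6. The step drawn here, read from left to right, is an addition of the S-H bond of a single thiol molecule across a carbonyl oxide, computed in the gas phase.

Now we count what has to happen across the arrow. Two bonds form, C7-S6 and O4-H6, and one breaks, S6-H6. C7-O5 drops to a single bond. On the right, C7 holds four single bonds, to its two methyl groups, to S6 and to O5, and the formal charges on O5 and O4 are gone. S6, C7, O5 and O4 stand in a row, with H6 at the end of that row. So H6 changes its partner from S6 to O4, in the same step in which S6 gets C7 as a new neighbour.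

We want three things from the calculation: how high the climb is, where the transition state lies, and how O4-H6 and S6-H6 go along the path. For what comes next, the level is B3LYP-D3(BJ)/def2-SVP in the gas phase, the energies are given in electronic energy and a barrier is counted from the complex of the two partners, unless something else is named. Bond orders are Wiberg bond orders in the IAO basis.

We put our finger on C7-S6, O4-H6 and S6-H6 near the reactant end of the stretch. 2% of the way along the stretch of the path in which the bonds change, the electronic energy at B3LYP-D3(BJ)/def2-SVP in the gas phase lies 2.0 kcal/mol above the complex of the two partners; C7-S6 measures 2.94 Å (bond order 0.08), O4-H6 measures 1.83 Å (0.10), S6-H6 measures 1.38 Å (0.87).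

How high is the climb? It comes out as a barrier of 4.0 kcal/mol above the complex of the two partners, in electronic energy at B3LYP-D3(BJ)/def2-SVP in the gas phase. Next to it we set a barrier of 6.3 kcal/mol above the complex of the two partners, in electronic energy at ωB97M-V/def2-TZVP//B3LYP-D3(BJ)/def2-SVP in the gas phase.

Where on the path does the transition state lie? 32% of the stretch of the path in which the bonds change lies before the transition state. How far have the forming and breaking bonds come at that point? At the transition state the three forming and breaking bonds stand, on average, at 27% of their change in bond order; under 40% counts as early and over 60% as late, so it is early; the per cent of the stretch measures something else, the place on the way.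

And the two bonds at H6, how do they go along the path? Along the path O4-H6 and S6-H6 change together. O4-H6 reaches half of its change at 38% of the stretch of the path in which the bonds change, and S6-H6 reaches half of its change at 38% of that stretch. At the transition state, O4-H6 and S6-H6 are about equally far along. At C7, C7-S6 reaches half of its change at 42% of the stretch of the path in which the bonds change.

Then we return to the same three labels, C7-S6, O4-H6 and S6-H6. 75% of the way along the stretch of the path in which the bonds change, the electronic energy at B3LYP-D3(BJ)/def2-SVP in the gas phase lies 12.7 kcal/mol below the complex of the two partners; C7-S6 measures 2.26 Å (bond order 0.74), O4-H6 measures 1.00 Å (0.74), S6-H6 measures 2.08 Å (0.15). The point at 75% of that stretch is not the path's end: its energy stands 14.0 kcal/mol above the minimum at the product end of the path. The calculation finds a reaction energy that comes to -26.7 kcal/mol between the minima at the two ends of the path, in electronic energy at B3LYP-D3(BJ)/def2-SVP in the gas phase.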